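`CC(C)/[CH:8]=[S+:1]/[O-:9].FC(F)(F)C(F)(F)[CH:2]=[CH2:4]>>CC(C)[C@H:8]1[S:1][O:9][CH2:4][C@@H:2]1C(F)(F)C(F)(F)F`

`CC(C)/[CH:8]=[S+:1]/[O-:9].O=C[CH:2]=[CH2:4]>>CC(C)[C@H:8]1[S:1][O:9][CH2:4][C@@H:2]1C=O`

One class holds both reactions shown: taken from left to right as drawn, either one is a 1,3-dipolar cycloaddition of a sulfine (a thiocarbonyl oxide) to an alkene.

The single change between the two structures lies on C2: the pentafluoroethyl member carries a pentafluoroethyl group there, the formyl member a formyl group. On the left-hand side of each reaction stand two separate molecules. One is the same sulfine in both members: C8, which bears an isopropyl group and one hydrogen, is double-bonded to S1, and S1, formally positive, is bonded to O9, formally negative. The other is the alkene of the member, with the double bond C2-C4, in which C4 is a methylene end and C2 bears the changed group. On the right-hand side of each reaction stands one neutral molecule with a ring of five atoms: C8, S1, O9, C4 and C2. Two bonds are new on this side, C8-C2 and O9-C4; each joins an atom of the sulfine to an atom of the alkene. C8-S1 drops to a single bond, C2-C4 drops to a single bond, and the formal charges on S1 and O9 are gone. The changed group is bonded directly to C2 on both sides: on the left to a carbon of the double bond, on the right to a ring carbon that carries the new bond C8-C2 and is also bonded to C4.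

Two reaction energies within 1.0 kcal/mol of each other are too close to call; otherwise the more negative one is named as the lower; either member's reaction energy is a difference between the separate, relaxed molecules of the two sides: right-hand side less left-hand side; reactants and products keep the structures optimised at B3LYP-D3(BJ)/def2-SVP, at whichever level their energy is computed; neither the kind of energy nor the medium changes: each number is an electronic reaction energy in the gas phase.

The pentafluoroethyl member's reaction energy at B3LYP/def2-SVP amounts to -37.8 kcal/mol, the formyl member's to -32.4 kcal/mol; the pentafluoroethyl member's reaction energy is the lower of the two, by 5.4 kcal/mol.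

At B3LYP-D3(BJ)/def2-SVP, -47.6 kcal/mol is computed as the reaction energy of the pentafluoroethyl member, -40.5 kcal/mol as that of the formyl member; the difference comes to 7.1 kcal/mol, and the lower value belongs to the pentafluoroethyl member.

Subtracting the pentafluoroethyl member's reaction energy from the formyl member's gives the energy of a formal exchange: the formyl member's reaction forwards, the pentafluoroethyl member's backwards.

On going from B3LYP/def2-SVP to B3LYP-D3(BJ)/def2-SVP the reaction energy of the pentafluoroethyl member shifts by -9.8 kcal/mol, the one of the formyl member by -8.1 kcal/mol: the difference goes from +5.4 kcal/mol to +7.1 kcal/mol, a change of 1.7 kcal/mol.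

For this class the count runs over 480 pairs, which draw on 376 reactions: the median sizes are 9.4 kcal/mol for the shift of a reaction energy and 0.5 kcal/mol for the change of a difference; in eight pairs out of ten the change stays at 1.2 kcal/mol or less; of 372 pairs with a lower member at B3LYP/def2-SVP, that member is still the lower at B3LYP-D3(BJ)/def2-SVP in 347, the other one in none, and the call is too close in 25; that count includes this pair.

For a pair of the class that was not counted, the difference at B3LYP-D3(BJ)/def2-SVP can be put equal to the one at B3LYP/def2-SVP, a rule that is off by 1.2 kcal/mol or less eight times out of ten; in 347 of the 372 ranked pairs the lower member stays the same; one reaction energy alone shifts by 9.4 kcal/mol in the median, at least double the 0.5 kcal/mol of a difference; whether either level is right in itself, these counts do not say.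

The rule, applied to this pair, misses by 1.7 kcal/mol, outside the 1.2 kcal/mol allowed; and the pentafluoroethyl member keeps the lower reaction energy from B3LYP/def2-SVP to B3LYP-D3(BJ)/def2-SVP.

How often such an estimate holds was counted on some computed cases of the class; for further cases it may hold less often.

Oxidised sulfur needs a larger basis than def2-SVP. On the same geometries the more reliable ωB97M-V/def2-TZVP gives reaction energies of -37.2 kcal/mol for the pentafluoroethyl member and -32.5 kcal/mol for the formyl member.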